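Student: How high is the barrier when the methoxy group of `CO[C@H]1NCCO1` shifts to the ring methylene, and what does the saddle point look like?

Tutor: Let us begin with somebody who saw only the drawings. The forecaster thought at once of an alkoxy group handed over within one molecule, through a ring of four reacting atoms. Here is the step with its labels: `C[O:2][C@H:9]1NC[CH2:5][O:8]1>>C[O:2][CH2:5]CN[CH:9]=[O:8]`. Read the drawings for yourself. In the reactant C9 carries the methoxy oxygen O2, the ring oxygen O8 and the ring nitrogen, and C5 is the ring methylene bonded to O8. In the product the five-membered ring is open and O2 is bonded to C5. Between the two drawings O2-C9 breaks, C5-O8 breaks, O2-C5 forms, and C9-O8 rises to a double bond. The four atoms O2, C9, O8 and C5 make up the ring of the transition state.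

Now the reasoning toward the barrier. The forecaster reasoned that the nitrogen on the acetal carbon would support positive character there as the methoxy oxygen leaves. It thought that the new carbonyl group should pull the reaction toward the product. Against this, the forecaster argued that a neutral ether oxygen would have to attack a saturated methylene at a poor angle, so the barrier should be large. It expected the nitrogen lone pair and the opening of the ring to bring the barrier somewhat under what it would assign to an unassisted shift of this kind.

On the geometry, the forecaster expected the breaking bond between the methylene carbon and the ring oxygen to be stretched at the saddle point. It guessed that the forming bond would be slightly longer than that, since it thought the nucleophile weak and the geometry tight. The forecaster judged bond making and bond breaking to be roughly balanced, so it expected a central transition state.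

Then the calculation, geometry to begin with. For the reactant the calculation gives an O2-C9 distance of 1.42 Å in the reactant as the data set optimised it and a C5-O8 distance of 1.44 Å. At the saddle point the calculation gives 1.58 Å for O2-C9 and 2.37 Å for C5-O8 and 2.24 Å for O2-C5 at the transition state. So the calculation goes against the guess that the forming O2-C5 bond would be slightly longer than C5-O8. For the product it gives an O2-C5 distance of 1.42 Å in the product as the data set optimised it.

To speak of how much each bond has changed we need a convention: charges are IAO charges and bond orders are Wiberg bond orders in the IAO basis, at B3LYP-D3(BJ)/def2-SVP on the data set's geometries. On the two breaking bonds: O2-C9 has made 29% of its change in bond order at the transition state, and C5-O8 has made 65% of its change in bond order. On the forming bond: O2-C5 has made 35% of its change in bond order. Over all three: the three forming and breaking bonds have made 43% of their change in bond order on average. For the carbonyl bond the calculation gives a bond order of 1.31 for C9-O8. For the ring oxygen it gives O8 with a charge of -0.41 e in the reactant as the data set optimised it, and beside that O8 with a charge of -0.56 e at the transition state.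

Your question about height needs a convention as well: barriers are counted from the reactant as the data set optimised it; unless something else is named they are given in enthalpy, in the gas phase, at B97-D3/def2-mSVP. The saddle point and the energies at B97-D3/def2-mSVP come from the data set of Grambow, Pattanaik and Green, which checked that the motion of the imaginary mode fits the bonds that change and reports no path followed down from the saddle point; ours, on the data set's geometries, are the bond orders, the charges and any energy named at B3LYP-D3(BJ)/def2-SVP. The data set lists this step in the opposite direction: the side told here as the reactant is the one that it lists as the product, and the barrier told here is counted from the data set's own energies of the saddle point and of that side. For the climb the calculation gives a 59.2 kcal/mol barrier in enthalpy at B97-D3/def2-mSVP in the gas phase (above the reactant as the data set optimised it). Between the two sides it gives a reaction energy of -15.2 kcal/mol in enthalpy at B97-D3/def2-mSVP in the gas phase (between the two sides as the data set optimised them). For the way back it gives a 74.3 kcal/mol reverse barrier in enthalpy at B97-D3/def2-mSVP in the gas phase (above the product as the data set optimised it).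

Now the verdicts, item by item. On the barrier: the blind forecast of 45.0 kcal/mol for the barrier in enthalpy at B97-D3/def2-mSVP in the gas phase (above the reactant as the data set optimised it) came out 14.2 kcal/mol too low. On the breaking bond at the methylene carbon: the blind forecast of 2.00 Å for C5-O8 at the transition state came out 0.37 Å too short. On the forming bond: the forecast of 2.05 Å for O2-C5 came out 0.19 Å too short. On the character of the saddle point: the blind forecast that the transition state would be central holds: the saddle point is central.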